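`C12(CC[C@]3(c4c(cc(c(OC[CH:9]=[CH2:1])[c:6]4)OC)C[C@H]4OC=C2[C@H]43)C#N)OCCO1`

The bonds at stake are C1-C6 and C1-C9, in this reaction: `C12(CC[C@]3(c4c(cc(c(OC[CH:9]=[CH2:1])[c:6]4)OC)C[C@H]4OC=C2[C@H]43)C#N)OCCO1>>[c:6]12c3c(C[C@H]4OC=C5[C@H]4[C@]3(CCC35OCCO3)C#N)cc(OC)c1OC[CH:9][CH2:1]2`. C1-C6 forms. C1-C9 falls to a single bond. No bond is drawn as breaking. The unpaired electron stands on C6 in the reactant and on C9 in the product. What happens here is a closure of a six-membered ring by an aryl radical at an allyl group.

Which groups stand on or next to the reacting atoms? C6 lies in the benzene ring, between the carbon that carries the allyl ether oxygen and the carbon that carries the quaternary centre with the cyano group. C1 is a methylene end with two hydrogens. C9 carries one hydrogen and the methylene joined to that oxygen.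

How far apart are C1 and C6 at the saddle, and how long is the alkene bond there? The saddle point shows C1-C6 of length 2.29 Å at the saddle point and a C1-C9 distance of 1.35 Å at the transition state.

What do the two sides of it look like? The reactant has C1-C9 measuring 1.32 Å at the reactant end of the path. The product has a C1-C6 distance of 1.52 Å at the path's product end and a C1-C9 distance of 1.49 Å in the path's last minimum.

How high is the saddle point, and where does the step finish? Here gas-phase electronic energy is meant, measured from the minimum on the reactant side. Both geometries and energies rest on a neural network potential named OrbMol v2. The step faces a 7.1 kcal/mol barrier. It comes with a -30.0 kcal/mol reaction energy, from the first minimum to the last. One starting conformer underlies the barrier. The potential approximates ωB97M-V/def2-TZVPD.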